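How high is the barrier of this ring closure, and what do I allow for on the next one of its kind?

Start with the drawing and with what sits on the atoms that react: `COC(=O)[C:4](/[CH:5]=[N:3]/C1CCC1)=[N+:1]=[N-:8]>>COC(=O)[c:4]1[cH:5][n:3](C2CCC2)[n:8][n:1]1`. As drawn, from left to right, this step is a ring closure of an alpha-diazoimine to a 1,2,3-triazole. C4 carries the methyl ester group and is the carbon of the diazo unit. It is joined to N1, which bears a formal plus charge, and N1 is joined to the terminal N8, which bears a formal minus charge. C4 is also bonded to C5, a carbon with one hydrogen, and C5 is double-bonded to the imine nitrogen N3, which carries the cyclobutyl group. The bond that forms is N3-N8, between the imine nitrogen and the diazo terminus. It closes a five-membered ring of C4, C5, N3, N8 and N1. In that ring, C5-C4 rises to a double bond, and N3-C5 and C4-N1 each drop to a single bond. N3 now has the cyclobutyl group, C5 and N8 as its three neighbours, and the product carries no formal charges.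

Geometries from B3LYP-D3(BJ)/def2-SVP; on them electronic energies in the gas phase, barriers from the reactant at its lowest located minimum. +2.1 kcal/mol: by so much this step's barrier moves from B3LYP-D3(BJ)/def2-SVP, 7.7 kcal/mol, to ωB97M-V/def2-TZVP, 9.8 kcal/mol. The 80 steps of its class computed alike show +2.0 kcal/mol in the median for that change, eight of ten between +0.4 kcal/mol and +2.6 kcal/mol: this step lies inside that span. For a next step of this class computed alike, add the class's median to its barrier at B3LYP-D3(BJ)/def2-SVP and allow 1.6 kcal/mol either way for the barrier at ωB97M-V/def2-TZVP: it held in eight of ten or more of these steps. This step's own barriers, 7.7 kcal/mol at B3LYP-D3(BJ)/def2-SVP and 9.8 kcal/mol at ωB97M-V/def2-TZVP, differ by 2.1 kcal/mol; the sum with the median, 9.7 kcal/mol, is 0.1 kcal/mol off, within the allowance. The 80 steps counted include this step.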